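Notes to self on one cycloaddition step. Start from the drawn structures. The diene is `CC(=O)O/[CH:2]=[CH:6]/[CH:5]=[CH2:9]`: four carbons in a row, C2, C6, C5, C9, with an acetoxy group attached through its oxygen to C2 and nothing but hydrogens on the methylene end C9. The other molecule is `O=C[CH:1]=[CH2:8]`: a double bond between C1 and C8, where C1 bears the aldehyde group and C8 is a plain methylene end. The product is `CC(=O)O[C@H:2]1[CH:6]=[CH:5][CH2:9][C@H:1](C=O)[CH2:8]1`, a six-membered carbocycle.

Reading the bonds across the arrow: C9-C1 forms and C2-C8 forms. C9-C5 drops to a single bond, C6-C2 drops to a single bond, C1-C8 drops to a single bond, and C5-C6 rises to a double bond. In the drawn product the carbon with the acetoxy group and the carbon with the aldehyde group are separated by C8, each of them a stereocentre. At the saddle point the reacting atoms form a ring of six atoms, the shape is exo, and the diene is s-cis.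

All stationary points, meaning the saddle point and the minima on both sides, were optimised at B3LYP-D3(BJ)/def2-SVP; every other level here is a single point on those structures. Questions to keep open: how high is the barrier at the geometry's own level, and what does each of the other three levels say about the same step?

Convention for the energies: what follows is electronic energy at B3LYP-D3(BJ)/def2-SVP in the gas phase wherever nothing else is named, with each barrier counted from the separated molecules. For the approach of the two molecules the optimisation level yields a barrier of 11.2 kcal/mol in electronic energy above the separated molecules at B3LYP-D3(BJ)/def2-SVP in the gas phase. The ring closure comes with a reaction energy in electronic energy between the separate, relaxed molecules of the two sides at B3LYP-D3(BJ)/def2-SVP in the gas phase that comes to -43.8 kcal/mol.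

Now the single points, one name at a time. With the second level I get a barrier of 17.2 kcal/mol in electronic energy above the separated molecules at M06-2X/def2-TZVP//B3LYP-D3(BJ)/def2-SVP in the gas phase. Against the starting level, in electronic energy in the gas phase, the change from B3LYP-D3(BJ)/def2-SVP to M06-2X/def2-TZVP//B3LYP-D3(BJ)/def2-SVP raises the barrier, counted from the separated molecules, by 5.9 kcal/mol. Its companion number is a reaction energy in electronic energy between the separate, relaxed molecules of the two sides at M06-2X/def2-TZVP//B3LYP-D3(BJ)/def2-SVP in the gas phase that comes to -43.6 kcal/mol.

The third level has a barrier of 12.6 kcal/mol in electronic energy above the separated molecules at PBE0-D3(BJ)/def2-TZVP//B3LYP-D3(BJ)/def2-SVP in the gas phase. Here in electronic energy in the gas phase, the change from B3LYP-D3(BJ)/def2-SVP to PBE0-D3(BJ)/def2-TZVP//B3LYP-D3(BJ)/def2-SVP raises the barrier, counted from the separated molecules, by 1.4 kcal/mol. For the overall step there is a reaction energy in electronic energy between the separate, relaxed molecules of the two sides at PBE0-D3(BJ)/def2-TZVP//B3LYP-D3(BJ)/def2-SVP in the gas phase that comes to -47.7 kcal/mol.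

The fourth level shows a barrier of 19.2 kcal/mol in electronic energy above the separated molecules at ωB97X-D/def2-TZVP//B3LYP-D3(BJ)/def2-SVP in the gas phase, alongside a reaction energy in electronic energy between the separate, relaxed molecules of the two sides at ωB97X-D/def2-TZVP//B3LYP-D3(BJ)/def2-SVP in the gas phase that comes to -44.8 kcal/mol. For this one, in electronic energy in the gas phase, the change from B3LYP-D3(BJ)/def2-SVP to ωB97X-D/def2-TZVP//B3LYP-D3(BJ)/def2-SVP raises the barrier, counted from the separated molecules, by 7.9 kcal/mol.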